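The groups at the reacting atoms can be read straight off the drawing: `CC(=O)[N-:1]/[N+:6](C)=[N:5]/C.CO/[CH:7]=[CH:4]/C>>CO[C@@H:7]1[N:1](C(C)=O)[N:6](C)[N:5](C)[C@H:4]1C`. As drawn, from left to right, this step is a 1,3-dipolar cycloaddition of an azimine to an alkene.

The azimine is a chain of three nitrogens. N1 at one end carries an acetyl group and the formal negative charge. N6 in the middle carries a methyl group and the formal positive charge. N5 at the other end carries a methyl group and has a double bond to N6. Across that double bond, the methyl group on N5 is drawn opposite N1 and on the same side as the methyl group on N6. The alkene has two unlike ends, each with one hydrogen. C7 carries a methoxy group and C4 a methyl group, and these two groups are drawn trans across the C4-C7 double bond.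

Two new bonds form: N1-C7 and N5-C4. The acetyl-bearing end of the azimine joins the alkene carbon with the methoxy group, and the methyl-bearing end joins the alkene carbon with the methyl group. N5-N6 drops to a single bond, and C4-C7 drops to a single bond. N6-N1 is drawn single on both sides of the arrow. At the saddle point the reacting atoms N1, N6, N5, C4 and C7 form a ring of five atoms, and the transition state is exo. Endo and exo go by the alkene's methyl group here, and not by its ether group.

New in the product is a saturated five-membered ring of three nitrogens in a row and two carbons, with no formal charges. C7 now bears N1, and C4 now bears N5; both carbons are drawn as stereocentres.

Gas phase, electronic energies, barriers from the complex of the two partners; the geometries come from B3LYP-D3(BJ)/def2-SVP. A complex of the two molecules lies 10.3 kcal/mol below them at B3LYP-D3(BJ)/def2-SVP, and the saddle point 0.6 kcal/mol below them: counted from the separated molecules the barrier would be negative, so the barriers here count from the complex. One caution: in a basis of this size each partner borrows the other's basis functions once the two are close, which lowers the complex and the transition state by a few kcal/mol against the separated molecules (basis-set superposition). The barrier of this step: 9.7 kcal/mol at B3LYP-D3(BJ)/def2-SVP; 13.7 kcal/mol at ωB97M-V/def2-TZVP; the move, +4.0 kcal/mol. Of its class 186 steps are computed alike: for them that move has a median of +4.7 kcal/mol, and eight of ten lie between +2.8 kcal/mol and +6.3 kcal/mol: this step lies inside that span. A next step of this class computed alike: its barrier at B3LYP-D3(BJ)/def2-SVP plus the class's median, give or take 1.9 kcal/mol, is what to expect at ωB97M-V/def2-TZVP: it held in eight of ten or more of these steps. This step's own sum, 14.4 kcal/mol, misses its barrier at ωB97M-V/def2-TZVP by 0.7 kcal/mol: within the allowance; without the median added the miss is 4.0 kcal/mol; this step is one of the 186 steps counted.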